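`CC[C:5](C)=[N+:6]=[N-:8].C/[CH:2]=[CH:9]\OC(F)(F)F`

Two bonds have to be made in this reaction, C5-C9 and N8-C2: `CC[C:5](C)=[N+:6]=[N-:8].C/[CH:2]=[CH:9]\OC(F)(F)F>>CC[C@:5]1(C)[N:6]=[N:8][C@H:2](C)[C@@H:9]1OC(F)(F)F`. C5 is the carbon of the diazo group and bears an ethyl and a methyl group. C2 and C9 are the alkene carbons: C2 carries a methyl group and C9 the trifluoromethoxy group. Nothing is drawn as breaking outright, but C9-C2 drops to a single bond, and C5-N6 drops to a single bond. The new ring has five atoms: C5, N6, N8, C2 and C9. As drawn, from left to right, this step is a 1,3-dipolar cycloaddition of a diazo compound to an alkene.

What has to be known before anyone quotes a barrier for this step? How high is the saddle point, and in which kind of energy? Does the figure survive each added term, and what does the choice of standard state do to it?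

The terms come first: unless something else is named, an energy here is an electronic energy at ωB97M-V/def2-TZVP on geometries from B3LYP-D3(BJ)/def2-SVP in the gas phase and a barrier is counted from the separated molecules. The calculation finds a barrier of 13.1 kcal/mol above the separated molecules, in electronic energy at ωB97M-V/def2-TZVP//B3LYP-D3(BJ)/def2-SVP in the gas phase. What does the first added term do to it? With that term included, the step has a barrier of 14.3 kcal/mol above the separated molecules, in electronic energy with zero-point energy at ωB97M-V/def2-TZVP//B3LYP-D3(BJ)/def2-SVP in the gas phase. And what of enthalpy? Here the step comes out with a barrier of 13.6 kcal/mol above the separated molecules, in enthalpy at ωB97M-V/def2-TZVP//B3LYP-D3(BJ)/def2-SVP in the gas phase.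

The free energy of activation is the difference in Gibbs energy between the saddle point and the separated reactants, each taken in a chosen standard state. Two choices stay open inside that definition: how the low modes are treated, and which standard state applies. Taking the harmonic treatment of the modes to begin with, the computed value is a barrier of 28.2 kcal/mol above the separated molecules, in free energy (harmonic, 1 atm) at ωB97M-V/def2-TZVP//B3LYP-D3(BJ)/def2-SVP in the gas phase. What does the treatment of the low modes do? The step then has a barrier of 28.7 kcal/mol above the separated molecules, in free energy (low modes after Grimme, 1 atm) at ωB97M-V/def2-TZVP//B3LYP-D3(BJ)/def2-SVP in the gas phase. And the standard state? Changing it brings a barrier of 26.3 kcal/mol above the separated molecules, in free energy (harmonic, 1 M) at ωB97M-V/def2-TZVP//B3LYP-D3(BJ)/def2-SVP in the gas phase. Making both changes at once brings a barrier of 26.8 kcal/mol above the separated molecules, in free energy (low modes after Grimme, 1 M) at ωB97M-V/def2-TZVP//B3LYP-D3(BJ)/def2-SVP in the gas phase.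

Where does the step lead? It ends in `CC[C@:5]1(C)[N:6]=[N:8][C@H:2](C)[C@@H:9]1OC(F)(F)F`, with C5-C9 and N8-C2 in place. The step has a -29.0 kcal/mol reaction energy between the minima at the two ends of the path, in electronic energy at B3LYP-D3(BJ)/def2-SVP in the gas phase. The step shows a -38.4 kcal/mol reaction energy between the minima at the two ends of the path, in electronic energy at ωB97M-V/def2-TZVP//B3LYP-D3(BJ)/def2-SVP in the gas phase.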